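`CC(C)O[C@H](C)[CH:6]=[O+:3][BH-:7](C)C`

Two methyl groups and the hydrogen H7 sit on boron B7, and B7 is bonded to the oxygen O3 of a formyl group. The formyl carbon C6 carries one hydrogen of its own and stands next to a saturated carbon, a stereocentre as drawn, that bears a methyl group, an isopropoxy group and a hydrogen. This is the reactant, `CC(C)O[C@H](C)[CH:6]=[O+:3][BH-:7](C)C`: an aldehyde held through its oxygen by dimethylborane, drawn with a double bond between C6 and O3, a positive charge on O3 and a negative charge on B7. Boron has four neighbours here: two methyl carbons, O3 and H7. In the one step drawn, the hydrogen H7 moves from boron to carbon within this single molecule: the bond B7-H7 breaks, the new bond H7-C6 forms, and C6-O3 drops to a single bond. The product is an uncharged alkoxyborane, `CC(C)O[C@H](C)[CH2:6][O:3][B:7](C)C`, in which C6 bears two hydrogens and B7 has three neighbours, its two methyl carbons and O3.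

A card (a summary in numbers, counted over reactions of one class) of this reaction's class rests on 37 reactions that we have computed ourselves; each is, as drawn, a hydride shift from boron to carbon in the Lewis adduct of a borane and a carbonyl compound; all of them start from the adduct of an aldehyde whose formyl group stands on a saturated carbon, and borane or dimethylborane, and have their barrier counted from that adduct, not from the free reactants. At ωB97M-V/def2-TZVP//B3LYP-D3(BJ)/def2-SVP in the gas phase, all energies are electronic; a barrier counts from the minimum at the reactant end of the path. The card's median barrier is 13.3 kcal/mol, and eight of ten of its barriers lie between 11.0 kcal/mol and 14.1 kcal/mol. Tried on its own members, each left out in turn, the median of the others misses the calculated barrier by 0.9 kcal/mol on the mean; 86% of these estimates lie within two kcal/mol. The card's estimate for this reaction, made without it, comes to 13.3 kcal/mol. For this reaction the calculation gives a barrier of 11.3 kcal/mol. This reaction's barrier falls inside the span of eight of ten of the card's barriers. Estimate and calculation lie 2.0 kcal/mol apart, the estimate too high; on the mean the card errs by 0.9 kcal/mol, so this miss is the larger. At the saddle point, for H7-C6 eight of ten of the card's reactions have 1.94 Å to 2.12 Å, the card estimates 2.08 Å, and the calculation gives 1.96 Å; for B7-H7 eight of ten of the card's reactions have 1.24 Å to 1.26 Å, the card estimates 1.24 Å, and the calculation gives 1.26 Å.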